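Which bonds have to be made and broken in `COC(=O)[N-:1]/[N+:9](C)=[N:6]/C.CC(=O)O[CH:4]=[CH2:5]>>COC(=O)[N:1]1[N:9](C)[N:6](C)[CH2:5][C@@H:4]1OC(C)=O`, and what does the computed barrier of this step say for a further step of its class?

As drawn, from left to right, this step is a 1,3-dipolar cycloaddition of an azimine to an alkene.

Two bonds have to be made, N6-C5 and N1-C4. Neither of the two double bonds comes apart: N6-N9 drops to a single bond, and C5-C4 drops to a single bond. The azimine `C/[N:6]=[N+:9](\C)[N-:1]C(=O)OC` is an open chain of three nitrogens, N1, N9 and N6. N1, at one end of the chain, bears the formal negative charge and a methoxycarbonyl group, and a single bond joins it to N9. N9, in the middle, bears the formal positive charge and a methyl group. N6, at the other end, bears a methyl group of its own. The alkene `[CH2:5]=[CH:4]OC(C)=O` has two carbons: C4 bears one hydrogen and the oxygen of an acetoxy group, and C5 is a methylene end with two hydrogens. In the product `COC(=O)[N:1]1[C@@H:4](OC(C)=O)[CH2:5][N:6](C)[N:9]1C`, N1, N9, N6, C5 and C4 make a five-membered ring with three nitrogens in a row, and the drawing has no formal charges left. C4 now bears N1, C5, the acetoxy oxygen and one hydrogen, and it is drawn as a stereocentre with one configuration.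

As its zero a barrier has the separated molecules; nothing was optimised in a solvent model: the gas-phase geometries are kept, and the energy in such a model is computed on them as they are; every barrier here is an electronic energy at B3LYP-D3(BJ)/def2-SVP. For this step the calculation gives a barrier of 12.4 kcal/mol in a conductor-like polarizable continuum model of acetonitrile and of 11.4 kcal/mol in the SMD (solvation model based on density) continuum model of acetonitrile, a shift of -1.0 kcal/mol with the change of model. Across the 224 steps counted in this class, the median of the shifts is -0.7 kcal/mol, and -1.2 kcal/mol to -0.3 kcal/mol is the span of eight in ten; this step, itself counted, lies within that span. If a further step of this class is in question, take 0.7 kcal/mol off the value in the conductor-like model of acetonitrile, and the result estimates that step's barrier in the SMD model of acetonitrile, the margin being 0.5 kcal/mol, the span's greatest distance from the median; the margin speaks of the shift alone and leaves open whether either model is right; the margin of this class is larger than half of its median shift (0.5 kcal/mol against 0.7 kcal/mol): in eight of ten counted steps the barrier shifts the same way, by -1.2 kcal/mol at one end and -0.3 kcal/mol at the other. Taking this step as the case, 12.4 kcal/mol less 0.7 kcal/mol is 11.7 kcal/mol; in the SMD model of acetonitrile the calculation finds 11.4 kcal/mol, and that leaves 0.3 kcal/mol, inside the margin; had nothing been taken off, 1.0 kcal/mol would lie between the two. This step's numbers are for its endo transition state. On the same geometries the more reliable ωB97M-V/def2-TZVP puts this step's gas-phase barrier 9.1 kcal/mol higher than B3LYP-D3(BJ)/def2-SVP does.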